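What sits on the reacting atoms in `CO[C:2]1=[C:8](C2CCC2)[CH2:3][O:6][C:7](=O)[CH2:9]1>>CO[C:2]([C:8](C1CCC1)=[CH2:3])=[CH2:9].O=[C:7]=[O:6]`? On the left, a methoxy group stands on C2 and a cyclobutyl group on C8, and these two carbons share the ring's double bond. The step drawn here, read from left to right, is a retro-hetero-Diels-Alder loss of carbon dioxide from a 3,6-dihydro-2-pyranone to a diene. Now take the left-hand molecule as you see it: a ring of six atoms, five of them carbon and one of them oxygen. C3 and C9 are methylene carbons, each with two hydrogens. C3 is bonded to C8 and O6, and C9 to C2 and C7. And what is C7? It is the carbonyl carbon of the ring's ester group, bonded to O6 and carrying an oxygen outside the ring. What is gone on the right? C9-C7 breaks and C3-O6 breaks, and the ring opens. Which bonds are new? No new bond joins two atoms that were apart: C9-C2 rises to a double bond, C8-C3 rises to a double bond, O6-C7 rises to a double bond, and C2-C8 drops to a single bond. You now have two molecules. One is the diene `[CH2:9]=[C:2](OC)[C:8](=[CH2:3])C1CCC1`, with C9 and C3 as its methylene ends. The other is carbon dioxide, `O=[C:7]=[O:6]`, with C7 between O6 and the former carbonyl oxygen. The geometries come from B3LYP-D3(BJ)/def2-SVP and stay the same at both levels; the energies are electronic, in the gas phase; reaction energies are differences between the separate, relaxed molecules of the two sides. This step's reaction energy reads -0.4 kcal/mol at B3LYP-D3(BJ)/def2-SVP and -6.7 kcal/mol at B3LYP-D3(BJ)/def2-TZVP; the shift is -6.3 kcal/mol. For this class (492 counted steps), the same change of level shifts the reaction energy by -6.4 kcal/mol in the median, by -7.1 kcal/mol to -5.9 kcal/mol in eight of ten; this step is among those counted and lies inside that span. With a further step of this class in hand, the estimate of the reaction energy at B3LYP-D3(BJ)/def2-TZVP is the value at B3LYP-D3(BJ)/def2-SVP less 6.4 kcal/mol; the margin is 0.7 kcal/mol, as far as that span reaches from the median; the margin is on the shift between the two levels alone, not on how accurate either level is. On this step: -0.4 kcal/mol less 6.4 kcal/mol gives -6.8 kcal/mol, against -6.7 kcal/mol at B3LYP-D3(BJ)/def2-TZVP, a gap of 0.1 kcal/mol, inside the margin.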